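`c1cncc(/[CH:6]=[CH:8]/[CH2:1][B:2]2OCCO2)c1>>c1cncc([C@@H:6]([CH:8]=[CH2:1])[B:2]2OCCO2)c1`

`Brc1ccc(/[CH:6]=[CH:8]/[CH2:1][B:2]2OCCO2)cc1>>Brc1ccc([C@H:6]([CH:8]=[CH2:1])[B:2]2OCCO2)cc1`

The pair shown is made of two reactions of a single class: from left to right as drawn, a 1,3-borotropic shift of an allylboron compound each time.

The single change between the two drawings is the group on C6: a pyridine ring in the 3-pyridyl member and a para-brominated benzene ring in the 4-bromophenyl member. Left-hand sides first. Each is a chain of three carbons, C6, C8 and C1, with the ring group on C6, a double bond between C6 and C8, and at the other end C1, a methylene carbon bonded to B2. That boron is a member of a five-membered ring with two oxygens and two carbons.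

Right-hand sides next. C6 now carries the ring group, B2 and one hydrogen, while C8 and C1 make up a vinyl group ending in the methylene carbon C1. For both members, the new bond is B2-C6, and B2-C1 is lost. In the same change, C1-C8 rises to a double bond and C8-C6 drops to a single bond.

Where the changed group sits, then: bonded directly to C6 on both sides, so it stands on an atom whose bonds change. Note that the atoms telling the two groups apart are off the chain. In the 3-pyridyl member, one ring carbon lies between the ring nitrogen and the ring carbon bonded to C6. In the 4-bromophenyl member, the bromine is on the ring carbon opposite the one bonded to C6.

Only the kind of energy changes; level and medium stay B3LYP-D3(BJ)/def2-SVP and the gas phase; which member has the lower, that is the more negative, reaction energy is said only for differences above 1.0 kcal/mol; neither kind of energy has structures of its own: structures and harmonic frequencies are those of B3LYP-D3(BJ)/def2-SVP; a reaction energy is, for both members, the difference between the reactant and the product, each at its lowest located minimum, left-hand side subtracted from right-hand side; each free energy is that of ideal gases at 1 atm and 298.15 K.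

Taken in electronic energy, the reaction energy is 6.0 kcal/mol in the 3-pyridyl member's case and 6.1 kcal/mol in the 4-bromophenyl member's: too close to call, the difference being 0.1 kcal/mol.

The 3-pyridyl member's reaction energy in free energy amounts to 6.9 kcal/mol, the 4-bromophenyl member's to 5.7 kcal/mol; the two differ by 1.2 kcal/mol, with the 4-bromophenyl member the lower.

On paper, the 4-bromophenyl member's reaction forwards and the 3-pyridyl member's backwards add up to an exchange, whose energy is the 4-bromophenyl member's reaction energy less the 3-pyridyl member's.

As the kind of energy changes, the 3-pyridyl member's reaction energy shifts by +0.9 kcal/mol, the 4-bromophenyl member's by -0.4 kcal/mol: the difference goes from +0.1 kcal/mol to -1.2 kcal/mol, a change of 1.3 kcal/mol.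

From 89 reactions of this class 88 pairs were formed and counted: a pair's difference changes by a median of 1.5 kcal/mol, against 0.7 kcal/mol for a reaction energy alone, both as sizes; in eight pairs out of ten the change is 2.0 kcal/mol or less; 69 pairs can be ranked in electronic energy, and in free energy the ranking is unchanged in 63, reversed in none and lost, as too close, in 6; this pair was itself counted.

For one more pair from the class, carry the difference in electronic energy over unchanged; eight times out of ten the difference in free energy lies within 2.0 kcal/mol of that; of the 69 ranked pairs the ranking survives in 63; for a single reaction energy the median shift, 0.7 kcal/mol, is not above the 1.5 kcal/mol by which a difference changes; agreement between the two settings is counted; the accuracy of the harmonic treatment is a separate matter.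

In this pair the difference changes by 1.3 kcal/mol, within the rule's 2.0 kcal/mol; no ranking can be given in electronic energy; in free energy the 4-bromophenyl member is the lower.

How often such an estimate holds was counted on some computed cases of the class; for further cases it may hold less often.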